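How close can a forecast made from the structures alone get to the barrier and the transition state of this step?

Let us begin with what the forecaster could see, and what it could not. It could see the structures, the bonds that change, the level and the medium. It could see no number of the calculation.

Read the drawing with me, since that was the whole of its material. Here is the step: `C=C[N:6]=[N+:5]=[N-:7].CN(C)C(=O)[CH:4]=[C:3](C)C>>C=C[N:6]1[N:5]=[N:7][C@@H:4](C(=O)N(C)C)[C:3]1(C)C`. The step drawn here, read from left to right, is a 1,3-dipolar cycloaddition of an azide to an alkene. Partner A is `C=C[N:6]=[N+:5]=[N-:7]`, which bears N5, N6 and N7, and partner B is `C[C:3](C)=[CH:4]C(=O)N(C)C`, which bears C3 and C4. In the azide chain, N5 sits between N6 and N7, and N6 carries a vinyl group. On the other molecule, C3 carries two methyl groups and C4 carries the dimethylamide group. Two bonds form, N6-C3 and N7-C4, and they close a ring of five atoms.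

From the structures the forecaster reasoned that the amide group would pull electron density out of the double bond. It mistook C4 for the most electrophilic carbon, which in this double bond is C3, β to the amide, and it mistook N7 for the most nucleophilic nitrogen, which in an azide is the substituted one, N6. The forecaster thought the two methyl groups would stand in the way of the approach to C3. It also thought, wrongly, that they would make C3 the less electrophilic carbon; C3 stays more electrophilic than C4. N6, in fact the more nucleophilic end, was mistakenly expected to be the weaker end of the dipole, and the vinyl group was expected to lower the reactivity of the azide. The forecaster concluded that the barrier would stand noticeably above that of a simple azide and an unhindered electron-poor alkene. At the transition state it expected N7-C4 to be well advanced, and it expected N6-C3 to stay clearly longer. Both bonds would still be long and the pi systems only partly disrupted, and the forecaster concluded that the transition state would be central.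

Now to the calculation, one item at a time. In the computed path, the path has a single stage. The saddle point on it has a single imaginary frequency of 350i cm-1. N6-C3 makes up 38% of the stretching of the two forming bonds in the imaginary mode, and N7-C4 makes up 62% of the stretching of the two forming bonds in the imaginary mode.

Take the geometry of that saddle point next. The optimised structure has an N6-C3 distance of 2.14 Å at the transition state. The forecast of 2.38 Å for N6-C3 turned out 0.24 Å too long. Next comes an N7-C4 distance of 2.17 Å. The forecast of 2.05 Å for N7-C4 turned out 0.12 Å too short, which counts as a hit. Set side by side, N6-C3 at the transition state, 2.14 Å, and N7-C4, 2.17 Å, are about the same. The ring, once closed, has an N6-C3 distance of 1.49 Å at the product end of the path and an N7-C4 distance of 1.49 Å.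

How far have the bonds come at the saddle point? Lengths alone leave that open, so we turn to electrons. Here the charges are IAO charges and the bond orders are of Wiberg's kind, in the IAO basis, at B3LYP-D3(BJ)/def2-SVP. Among the bonds already present, the calculation shows a bond order of 1.43 for C3-C4 at the transition state, then a bond order of 1.38 for N6-N5 and a bond order of 2.09 for N5-N7. For the new bonds, the bond order of N6-C3 at the transition state, 0.31, and that of N7-C4, 0.35, are about the same. N6-C3 has covered 34% of the way to its product bond order at the transition state, and N7-C4 has covered 36% of the way to its product bond order. On average the two forming bonds stand at 35% of their change in bond order. On the place of the saddle point along the path: the blind forecast that the transition state would be central does not hold: the transition state is early.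

That leaves the energies, and they need a convention. The setting, unless another is named: electronic energy, ωB97M-V/def2-TZVP//B3LYP-D3(BJ)/def2-SVP, the gas phase, with a barrier measured from the separated molecules. Bending the two partners into their saddle-point shapes has a price: the electronic distortion energy of partner A at B3LYP-D3(BJ)/def2-SVP in the gas phase, 21.6 kcal/mol, is larger than that of partner B, 9.0 kcal/mol. Once they meet, the calculation has an electronic interaction energy of -18.4 kcal/mol between the two distorted partners at the transition state at B3LYP-D3(BJ)/def2-SVP in the gas phase. The step as a whole comes with a -28.7 kcal/mol reaction energy in electronic energy between the separate, relaxed molecules of the two sides at ωB97M-V/def2-TZVP//B3LYP-D3(BJ)/def2-SVP in the gas phase.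

Last comes the climb itself.

Keeping the structures of the saddle point and of the minima on both sides as B3LYP-D3(BJ)/def2-SVP gave them, the barrier in electronic energy above the separated molecules in the gas phase is 12.3 kcal/mol at B3LYP-D3(BJ)/def2-SVP, 17.0 kcal/mol at B3LYP-D3(BJ)/def2-TZVP, 16.6 kcal/mol at PBE0-D3(BJ)/def2-TZVP, 18.3 kcal/mol at ωB97X-D/6-311+G(d,p) and 19.0 kcal/mol at ωB97M-V/def2-TZVP. The blind forecast of 25.0 kcal/mol for the barrier in electronic energy above the separated molecules at ωB97M-V/def2-TZVP//B3LYP-D3(BJ)/def2-SVP in the gas phase turned out 6.0 kcal/mol too high.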